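In `CS[C:9](=[S:5])[O:2][CH2:6][CH2:1]CC#N>>CS[C:9]([SH:5])=[O:2].N#CC[CH:1]=[CH2:6]`, the bond H1-S5 has to be made, and the bonds H1-C1 and C6-O2 have to be broken. As drawn, from left to right, this step is a Chugaev elimination. The reactant, `CS[C:9](=[S:5])[O:2][CH2:6][CH2:1]CC#N`, is an open-chain molecule with no formal charge on any atom. Its central carbon, C9, bears three groups: a methylthio group, the doubly bonded sulfur S5 and the singly bonded oxygen O2. From O2 the chain runs to the methylene carbon C6 and then to C1, another methylene carbon, which holds H1 and one further hydrogen. C1 also carries a cyanomethyl group. In the drawn reactant, S5 and H1 are joined by a path of five bonds, through C9, O2, C6 and C1. The cyano group and the methylthio group stand outside that path, and neither has a bond that changes in this step. At the saddle point the reacting atoms S5, C9, O2, C6, C1 and H1 form a ring of six atoms. H1 passes from C1 to S5. Three further bonds change their order: C1-C6 rises to a double bond, O2-C9 rises to a double bond, and C9-S5 drops to a single bond. The loss of C6-O2 divides the single reactant into two molecules. One is `CS[C:9](=[O:2])[SH:5]`, in which C9 now has a carbonyl oxygen and a thiol sulfur. The other is `[CH2:6]=[CH:1]CC#N`, a nitrile with a new carbon-carbon double bond and C6 as its methylene end. On geometries from B3LYP-D3(BJ)/def2-SVP throughout: electronic energies in the gas phase, with barriers from the reactant at its lowest located minimum. The barrier of this step: 40.9 kcal/mol at B3LYP/def2-SVP; 41.0 kcal/mol at B3LYP-D3(BJ)/def2-SVP; the move, +0.1 kcal/mol. Over 94 steps of the class, computed alike, that change has a median of -0.5 kcal/mol; its middle eight tenths run from -1.6 kcal/mol to +0.8 kcal/mol: this step lies inside that span. A small median move, -0.5 kcal/mol: what counts on a next step of this class computed alike is the allowance, 1.3 kcal/mol around the barrier at B3LYP/def2-SVP with the median added: it held in eight of ten or more of these steps. This step's own sum, 40.4 kcal/mol, misses its barrier at B3LYP-D3(BJ)/def2-SVP by 0.6 kcal/mol: within the allowance; without the median added the miss is 0.1 kcal/mol; this step is one of the 94 steps counted.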